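Start at the reactant end of the path, before any bond has started to change. Here is the reaction as drawn: `COC(=O)C[C:4]#[N+:7][S-:2].C[C:1]#[C:8]C(F)(F)F>>COC(=O)C[c:4]1[n:7][s:2][c:1](C)[c:8]1C(F)(F)F`.

Take the left partner first, `COC(=O)C[C:4]#[N+:7][S-:2]`. Read along it and you meet the methyl ester group, a methylene carbon, then C4, joined by a triple bond to N7, and finally S2 at the end of the chain. N7 carries the formal positive charge and S2 the formal negative one. Now the other partner, `C[C:1]#[C:8]C(F)(F)F`. Here C1 and C8 share the triple bond, C1 bears a methyl group and C8 bears a trifluoromethyl group.

As drawn, from left to right, this step is a 1,3-dipolar cycloaddition of a nitrile sulfide to an alkyne.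

What has to happen? Compare the two sides of the arrow. C4-C8 is a new bond, and S2-C1 is a new bond, so two bonds form. The molecule on the right holds a five-membered ring and carries no formal charges. You can walk round that ring from C4 to N7, S2, C1, C8 and back to C4. The methylene carbon stays on C4, the methyl group on C1 and the trifluoromethyl group on C8. C4-N7 and C8-C1, triple as drawn on the left, both stand inside the ring on the right. Every atom of both partners appears in the product.

Two conventions hold for everything below. The level is B3LYP-D3(BJ)/def2-SVP in the gas phase and the energies are given in electronic energy, unless something else is named; a barrier is counted from the complex of the two partners. Bond orders are Wiberg bond orders in the IAO basis.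

Where does the transition state lie? The transition state comes at 25% of the stretch of the path in which the bonds change. Look at C4-C8 and S2-C1 there: 25% into the stretch of the path in which the bonds change, the electronic energy at B3LYP-D3(BJ)/def2-SVP in the gas phase stands at 12.1 kcal/mol above the complex of the two partners; C4-C8 is 2.37 Å long (bond order 0.20), S2-C1 is 2.72 Å long (0.23).

How high is that saddle point? The calculation gives a 12.1 kcal/mol barrier in electronic energy above the complex of the two partners at B3LYP-D3(BJ)/def2-SVP in the gas phase, and right beside it stands a 14.3 kcal/mol barrier in electronic energy above the complex of the two partners at ωB97M-V/def2-TZVP//B3LYP-D3(BJ)/def2-SVP in the gas phase.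

Is this saddle point early or late? Judged by how far the bond changes have come, the transition state is early.

Which of the two new bonds has come further there? S2-C1 and C4-C8 are about equally far along at the transition state.

And does the path run in one stage or in several? Along the path the bonds change in one stage.

Where is each new bond half changed? C4-C8 is half changed at 49% of the stretch of the path in which the bonds change, and S2-C1 is half changed at 51% of that stretch.

Now turn to C4-C8 and S2-C1 once more: 99% into the stretch of the path in which the bonds change, the electronic energy at B3LYP-D3(BJ)/def2-SVP in the gas phase stands at 59.5 kcal/mol below the complex of the two partners; C4-C8 is 1.50 Å long (bond order 1.15), S2-C1 is 1.82 Å long (1.14).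

At 99% of that stretch the path is not yet at its end: the energy there lies 15.7 kcal/mol above the minimum at the product end of the path. For the whole step you have a reaction energy of -75.2 kcal/mol in electronic energy between the minima at the two ends of the path at B3LYP-D3(BJ)/def2-SVP in the gas phase. On the same geometries the more reliable ωB97M-V/def2-TZVP gives this step a reaction energy of -83.7 kcal/mol.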